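In `C[C:2](=[O:6])[O:5][CH2:9][CH2:1][Se@](C)=O` the carbon C1 carries the methylseleninyl group and the hydrogen H1, and its neighbour C9 is a methylene group bound to the ester oxygen O5. O5 is joined to the acyl carbon C2, which also bears a methyl group and the carbonyl oxygen O6. Written with labels, the step is `C[Se@](=O)[CH2:1][CH2:9][O:5][C:2](C)=[O:6]>>C[C:2]([OH:6])=[O:5].C[Se@](=O)[CH:1]=[CH2:9]`. The products are acetic acid, `C[C:2](=[O:5])[OH:6]`, and the vinyl selenoxide `[CH2:9]=[CH:1][Se@](C)=O`. Read off the drawings, H1-C1 breaks and H1-O6 forms, and C9-O5 breaks. C1-C9 rises to a double bond. Within the acetate, O5-C2 rises to a double bond and C2-O6 drops to a single bond. At the saddle point the reacting atoms form a ring of six atoms: C1, H1, O6, C2, O5 and C9.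

The saddle point and the minima on both sides were optimised at B3LYP-D3(BJ)/def2-SVP; each other level enters as a single point on those structures. How high is the barrier, and by how much does the number differ when the level is changed? The convention comes before any energy: unless something else is named, an energy here is an electronic energy at B3LYP-D3(BJ)/def2-SVP in the gas phase, and a barrier is counted from the reactant at its lowest located minimum.

The shifts are taken level by level, starting from the geometry's own level. For the hybrid with the same basis set, going from B3LYP-D3(BJ)/def2-SVP to PBE0-D3(BJ)/def2-SVP//B3LYP-D3(BJ)/def2-SVP, in electronic energy in the gas phase, raises the barrier, counted from the reactant at its lowest located minimum, by 1.1 kcal/mol. For the range-separated level, going from B3LYP-D3(BJ)/def2-SVP to ωB97X-D/def2-SVP//B3LYP-D3(BJ)/def2-SVP, in electronic energy in the gas phase, raises the barrier, counted from the reactant at its lowest located minimum, by 4.1 kcal/mol. Two further levels share one functional and differ in basis set. For the one, going from B3LYP-D3(BJ)/def2-SVP to M06-2X/6-31G(d)//B3LYP-D3(BJ)/def2-SVP, in electronic energy in the gas phase, raises the barrier, counted from the reactant at its lowest located minimum, by 8.4 kcal/mol. For the other, going from B3LYP-D3(BJ)/def2-SVP to M06-2X/def2-TZVP//B3LYP-D3(BJ)/def2-SVP, in electronic energy in the gas phase, raises the barrier, counted from the reactant at its lowest located minimum, by 5.6 kcal/mol.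

The barriers themselves come next, in the same order. The reference value is a 44.3 kcal/mol barrier in electronic energy above the reactant at its lowest located minimum at B3LYP-D3(BJ)/def2-SVP in the gas phase. The single points then yield a 45.5 kcal/mol barrier in electronic energy above the reactant at its lowest located minimum at PBE0-D3(BJ)/def2-SVP//B3LYP-D3(BJ)/def2-SVP in the gas phase. Next stands a 48.4 kcal/mol barrier in electronic energy above the reactant at its lowest located minimum at ωB97X-D/def2-SVP//B3LYP-D3(BJ)/def2-SVP in the gas phase. The remaining pair begins with a 52.7 kcal/mol barrier in electronic energy above the reactant at its lowest located minimum at M06-2X/6-31G(d)//B3LYP-D3(BJ)/def2-SVP in the gas phase. It ends with a 49.9 kcal/mol barrier in electronic energy above the reactant at its lowest located minimum at M06-2X/def2-TZVP//B3LYP-D3(BJ)/def2-SVP in the gas phase.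

What does the step cost between separated reactant and products? The optimisation level returns a reaction energy in electronic energy between the separate, relaxed molecules of the two sides at B3LYP-D3(BJ)/def2-SVP in the gas phase that comes to 23.8 kcal/mol. In the same sequence there follows a reaction energy in electronic energy between the separate, relaxed molecules of the two sides at PBE0-D3(BJ)/def2-SVP//B3LYP-D3(BJ)/def2-SVP in the gas phase that comes to 26.2 kcal/mol. After it comes a reaction energy in electronic energy between the separate, relaxed molecules of the two sides at ωB97X-D/def2-SVP//B3LYP-D3(BJ)/def2-SVP in the gas phase that comes to 24.2 kcal/mol. The calculation then has a reaction energy in electronic energy between the separate, relaxed molecules of the two sides at M06-2X/6-31G(d)//B3LYP-D3(BJ)/def2-SVP in the gas phase that comes to 28.0 kcal/mol. The series closes with a reaction energy in electronic energy between the separate, relaxed molecules of the two sides at M06-2X/def2-TZVP//B3LYP-D3(BJ)/def2-SVP in the gas phase that comes to 20.2 kcal/mol.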